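Note to self: the groups next to the reacting atoms can be read straight off `[H]/[N:8]=[CH:1]\N.O=[CH:2][NH2:6]>>N[CH:1]([NH:8][CH:2]=O)[NH2:6]`. A class means here the same pattern of bonds that form, break or change their order, between the same elements; its members are steps of two public data sets, computed anew.

On the left are two small neutral molecules, with no formal charge on any atom as drawn. One is formamidine. Its C1 carries one hydrogen and an unlabelled amino group, and it is double-bonded to N8, which carries one hydrogen. The other is formamide. Its C2 carries one hydrogen and a doubly bonded oxygen, and it is single-bonded to N6, an amino nitrogen with two hydrogens. So each reacting carbon has one reacting nitrogen on it and one hydrogen. Beside the reacting atoms sit two bystanders: the unlabelled amino group on C1 and the oxygen on C2.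

Now the bonds. Two bonds form and one breaks, all between the four labelled heavy atoms. C1-N6 forms, joining the amino nitrogen of formamide to the amidine carbon. N8-C2 forms, joining the imine nitrogen to the carbonyl carbon. N6-C2 breaks, which takes that amino nitrogen off the carbonyl carbon. C1-N8 drops to a single bond and stays in place as a bond. No bond to hydrogen is among the changes, and the carbon-oxygen double bond is drawn on both sides. At the saddle point C1, N6, C2 and N8 form a ring of four atoms.

In the product C1 bears one hydrogen, two amino groups and N8, and N8 bears one hydrogen and the formyl carbon C2.

Gas phase, electronic energies, barriers from the separated molecules; the geometries come from B3LYP-D3(BJ)/def2-SVP. Between M06-2X/def2-TZVP and ωB97M-V/def2-TZVP this step's barrier moves by -0.3 kcal/mol: from 43.2 kcal/mol to 42.9 kcal/mol. In its class, 106 steps computed alike, the same change comes to -0.8 kcal/mol in the median and to between -1.7 kcal/mol and 0.0 kcal/mol in eight of ten: this step lies inside that span. A next step of this class computed alike: its barrier at M06-2X/def2-TZVP plus the class's median, give or take 0.9 kcal/mol, is what to expect at ωB97M-V/def2-TZVP: it held in eight of ten or more of these steps. For this step the sum is 42.4 kcal/mol and the barrier at ωB97M-V/def2-TZVP 42.9 kcal/mol: 0.5 kcal/mol apart, within the allowance; with nothing added the two barriers lie 0.3 kcal/mol apart; this step is itself among the 106 steps counted.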